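In `CC(=O)[N-:1]/[N+:9](C)=[N:2]/C.CC(=O)O[CH:3]=[CH2:4]>>CC(=O)O[C@H:3]1[N:2](C)[N:9](C)[N:1](C(C)=O)[CH2:4]1`, you have N2-C3 and N1-C4 to form, while N2-N9 and C3-C4 each drop to a single bond. The step drawn here, read from left to right, is a 1,3-dipolar cycloaddition of an azimine to an alkene. What is the first molecule? It is the azimine, a chain of three nitrogens in the order N1, N9, N2. N1 carries the formal negative charge and an acetyl group. N9, in the middle, carries the formal positive charge and a methyl group, and it is double-bonded to N2, which has a methyl group of its own. And the second molecule? It is vinyl acetate. C3 is the alkene carbon that bears the acetate oxygen and one hydrogen, and C4 is the methylene end, with two hydrogens. Which end of the azimine meets which end of the alkene? As drawn, N2, the methyl-bearing end of the chain, meets C3, the carbon with the acetate oxygen, and N1, the acetyl-bearing end, meets C4. The central N9 takes no new bond to carbon. What do you get on the right? The product holds a new five-membered ring of three nitrogens and two carbons, and it carries no formal charge. In that ring, C3 bears the acetate oxygen and its hydrogen along with its new bond to N2, and the drawing gives C3 a defined configuration. C4 is a ring methylene bonded to N1, which still bears the acetyl group. Geometries from B3LYP-D3(BJ)/def2-SVP; on them electronic energies in the gas phase, barriers from the separated molecules. This step's barrier is 3.4 kcal/mol at B3LYP-D3(BJ)/def2-SVP and 10.5 kcal/mol at B3LYP-D3(BJ)/def2-TZVP: it moves by +7.1 kcal/mol. Eight of ten of the 162 steps of its class computed alike show a move between +4.5 kcal/mol and +7.8 kcal/mol, with a median of +6.4 kcal/mol: this step lies inside that span. What to allow for on a next step of this class computed alike: 1.9 kcal/mol around the barrier at B3LYP-D3(BJ)/def2-SVP with the class's median added, as in eight of ten or more of these steps. On this step itself 3.4 kcal/mol with the median added gives 9.8 kcal/mol, 0.7 kcal/mol from the 10.5 kcal/mol at B3LYP-D3(BJ)/def2-TZVP: within that allowance; taken as it is, the barrier at B3LYP-D3(BJ)/def2-SVP misses that at B3LYP-D3(BJ)/def2-TZVP by 7.1 kcal/mol; this step is itself among the 162 steps counted.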